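Notes on `CO[Si:1]OC.COc1ccc([SiH3:5])cc1>>COc1ccc([SiH2:5][SiH:1](OC)OC)cc1`: Si1-Si5 forms, Si1-H5 forms, Si5-H5 breaks. The step drawn here, read from left to right, is an insertion of a silylene into the Si-H bond of a hydrosilane. Partner A is `CO[Si:1]OC`, which bears Si1, and partner B is `COc1ccc([SiH3:5])cc1`, which bears Si5 and H5.

Reading the drawing: Si1 carries two methoxy groups and no hydrogen, so both new bonds end on this one atom. Si5 carries three hydrogens, one of them H5, plus a benzene ring with a methoxy group para to silicon. H5 has to move from Si5 over to Si1, and Si5 stays attached through the new bond. In the product Si1 holds two methoxy groups, the former H5 and Si5, and Si5 keeps its ring and two hydrogens.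

Open points for later me: how long are the three bonds at the saddle point? How does charge shift between the partners? What does it cost to bend each partner into shape? How high is the climb, and where does the step end?

Geometry comes next. The saddle point has 2.42 Å for Si1-Si5 and 1.83 Å for Si1-H5 and 1.69 Å for Si5-H5 at the transition state. For scale, the bond that breaks starts as Si5-H5 at 1.49 Å at the reactant end of the path. The two new bonds finish as Si1-Si5 at 2.33 Å at the product end of the path and Si1-H5 at 1.50 Å.

Now progress, and a note on conventions: bond orders are Wiberg bond orders in the IAO basis and charges are IAO charges, at B3LYP-D3(BJ)/def2-SVP. Of the two bonds at Si1, which has come further? At the transition state, Si1-H5 is less advanced than Si1-Si5: the bond order of Si1-Si5 at the transition state, 0.65, is larger than that of Si1-H5, 0.46. Where does that put the saddle point between reactant and product? The three forming and breaking bonds have made 60% of their change in bond order on average at the transition state, and the transition state is central. And the shape of the path? The path runs in one stage, with a synchronicity of 0.92 at the transition state.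

Charge now: which partner gives electrons? Partner A has given up 0.04 e of charge at the transition state, and partner B has taken up 0.04 e of charge at the transition state.

Energies from here on. Here the level is PBE0-D3(BJ)/def2-SVP//B3LYP-D3(BJ)/def2-SVP in the gas phase, energies are told in electronic energy and a barrier is measured from the separated molecules, save where something else is named. What does the bending cost? The electronic distortion energy of partner B at B3LYP-D3(BJ)/def2-SVP in the gas phase, 28.7 kcal/mol, is larger than that of partner A, 4.4 kcal/mol. Set against those costs, the calculation has an electronic interaction energy of -10.9 kcal/mol between the two distorted partners at the transition state at B3LYP-D3(BJ)/def2-SVP in the gas phase.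

On to the height of the climb: the calculation gives a barrier that comes to 17.2 kcal/mol above the separated molecules, in electronic energy at PBE0-D3(BJ)/def2-SVP//B3LYP-D3(BJ)/def2-SVP in the gas phase. The step ends with a reaction energy of -33.0 kcal/mol between the separate, relaxed molecules of the two sides, in electronic energy at PBE0-D3(BJ)/def2-SVP//B3LYP-D3(BJ)/def2-SVP in the gas phase.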